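`C[C:6](=[O:2])[O:7][C@H:8](C(F)(F)F)[CH3:1]>>C[C:6]([OH:2])=[O:7].FC(F)(F)[CH:8]=[CH2:1]`

`COC(=O)c1ccc([C@H:8]([CH3:1])[O:7][C:6](C)=[O:2])cc1>>COC(=O)c1ccc([CH:8]=[CH2:1])cc1.C[C:6](=[O:7])[OH:2]`

Taken from left to right as drawn, the one reaction is an ester pyrolysis (syn elimination of an acid from a carboxylic or carbonic ester) and so is the other.

The single change between the two structures stands on C8: the trifluoromethyl member carries a trifluoromethyl group there, the 4-(methoxycarbonyl)phenyl member a 4-(methoxycarbonyl)phenyl group. On the left-hand side of each reaction stands one molecule, an acetate ester: C8 bears O7 and the methyl carbon C1, H1 is one of the hydrogens on C1, and O7 is bonded to the carbonyl carbon C6, whose carbonyl oxygen is O2. On the right-hand side stand two molecules: acetic acid, which holds C6, O2, O7 and H1, and an alkene with C1 and C8 as its doubly bonded carbons. Between the two sides, H1-O2 forms, while H1-C1 and C8-O7 break. C1-C8 rises to a double bond, O7-C6 rises to a double bond, and C6-O2 drops to a single bond. On the left-hand side, the varied group therefore sits on an atom whose bonds change, next to O7 and C1. On the right-hand side it sits on the same atom, now an alkene carbon, next to C1, in the molecule that does not hold the acid. In the 4-(methoxycarbonyl)phenyl member, a ring carbon is the atom bonded to C8, and the methoxycarbonyl part stands further off, at the opposite ring position.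

A difference of 1.0 kcal/mol or less is too close to call; above that, the lower reaction energy is the more negative or less positive one; the four reaction energies are computed at B3LYP-D3(BJ)/def2-SVP for the gas phase; reactants and products keep the structures optimised at B3LYP-D3(BJ)/def2-SVP, where their harmonic frequencies are computed as well; right-hand side less left-hand side, taken between the separate, relaxed molecules of the two sides: that is either member's reaction energy; the zero-point-corrected energy of a molecule is its electronic energy together with what its harmonic vibrations hold at absolute zero.

For the reaction energy in electronic energy the calculation returns 23.2 kcal/mol for the trifluoromethyl member and 19.0 kcal/mol for the 4-(methoxycarbonyl)phenyl member; the 4-(methoxycarbonyl)phenyl member's reaction energy is the lower of the two, by 4.2 kcal/mol.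

The trifluoromethyl member has a reaction energy of 20.7 kcal/mol in the zero-point-corrected energy, the 4-(methoxycarbonyl)phenyl member one of 16.8 kcal/mol; the difference comes to 3.9 kcal/mol, and the lower value belongs to the 4-(methoxycarbonyl)phenyl member.

Subtracting the trifluoromethyl member's reaction energy from the 4-(methoxycarbonyl)phenyl member's gives the energy of a formal exchange: the 4-(methoxycarbonyl)phenyl member's reaction forwards, the trifluoromethyl member's backwards.

Between electronic energy and the zero-point-corrected energy the shifts in reaction energy are -2.5 kcal/mol for the trifluoromethyl member, -2.2 kcal/mol for the 4-(methoxycarbonyl)phenyl member; the difference was -4.2 kcal/mol and becomes -3.9 kcal/mol: a change of 0.3 kcal/mol.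

Within the class (156 counted pairs from 168 reactions), one reaction energy shifts by 3.0 kcal/mol and a pair's difference by 0.2 kcal/mol (median sizes); in eight pairs out of ten the difference changes by 0.4 kcal/mol at most; a lower member is named in electronic energy in 87 pairs; in the zero-point-corrected energy that member stays lower in 84, gives way in none, and the call is too close in 3; that count includes this pair.

In the case of one more pair from this class, estimate the difference in the zero-point-corrected energy by the one in electronic energy; eight times out of ten the two lie within 0.4 kcal/mol; of the 87 ranked pairs the ranking survives in 84; single reaction energies are shifted at least twice as much, 3.0 kcal/mol against 0.2 kcal/mol in the median; the counts compare one setting with the other and give no verdict on the harmonic treatment.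

This pair: a change of 0.3 kcal/mol in the difference, within the 0.4 kcal/mol that covers eight pairs in ten; and the 4-(methoxycarbonyl)phenyl member keeps the lower reaction energy from electronic energy to the zero-point-corrected energy.

How often such an estimate holds was counted on some computed cases of the class; for further cases it may hold less often.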